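Where, on the way from two molecules to one ring, does the transition state of this step lie?

Here is the step as drawn: `O=C1CC[N+:9](=[CH2:8])[N-:4]1.N#CC[N:2]=[CH2:7]>>N#CC[N:2]1[N:4]2C(=O)CC[N:9]2[CH2:8][CH2:7]1`. As drawn, from left to right, this step is a 1,3-dipolar cycloaddition of an azomethine imine to an imine. This way round is computed here as a rival to the other one; whether partners of these two kinds take it in an experiment is not said here.

Read the structures with me. Partner A is `[CH2:8]=[N+:9]1CCC(=O)[N-:4]1`, which bears N4, C8 and N9, and partner B is `[CH2:7]=[N:2]CC#N`, which bears N2 and C7. Partner A is a ring of five atoms. N9 carries the positive formal charge and the methylene end C8, and N4 carries the negative formal charge. The carbonyl group stands next to N4, and two methylene groups link the carbonyl carbon to N9. Partner B has a carbon-nitrogen double bond, C7-N2, with a cyanomethyl group on N2. C7 and C8 each carry two hydrogens.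

What has to change? Two bonds form: C8-C7 forms, and N4-N2 forms. A new ring of five atoms closes, made of N2, N4, N9, C8 and C7. C8-N9 drops to a single bond. C7-N2 drops to a single bond.

That leaves several questions open for you. Do the two new bonds grow at one pace? Which partner gives electrons? What does it cost to bend each partner into shape? How high is the barrier, and where does the step end?

Now go to the exo transition state. There you find C8-C7 at 1.95 Å and N4-N2 at 2.26 Å at the transition state. For comparison, the new ring has C8-C7 measuring 1.55 Å at the product end of the path and N4-N2 measuring 1.39 Å.

Charges are IAO charges and bond orders are Wiberg bond orders in the IAO basis, at B3LYP-D3(BJ)/def2-SVP. How far has each new bond come? C8-C7 has covered 54% of the way to its product bond order at the transition state, while N4-N2 has covered 27% of the way to its product bond order. At the transition state, N4-N2 is less advanced than C8-C7, with a synchronicity of 0.66 at the transition state. And the bonds of the starting molecules? The calculation has a bond order of 1.26 for C8-N9 at the transition state, a bond order of 1.47 for C7-N2 and a bond order of 1.28 for N9-N4. Along the path the bonds change in one stage.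

Where, then, does this point lie? On average the two forming bonds stand at 40% of their change in bond order at the transition state, and this is a central transition state.

Which partner gives electrons on the way there? Partner A has given up 0.15 e of charge at the transition state, and partner B has taken up 0.15 e of charge at the transition state. And the frontier orbitals? The gap from the HOMO of partner B to the LUMO of partner A at B3LYP-D3(BJ)/def2-SVP, 6.0 eV, is larger than the gap from the HOMO of partner A to the LUMO of partner B at B3LYP-D3(BJ)/def2-SVP, 5.3 eV.

Now for the energies. The level is PBE0-D3(BJ)/def2-TZVP//B3LYP-D3(BJ)/def2-SVP in the gas phase and the energies are given in electronic energy, unless something else is named; a barrier is counted from the complex of the two partners. What does the bending cost? The electronic distortion energy of partner B at B3LYP-D3(BJ)/def2-SVP in the gas phase, 12.8 kcal/mol, is smaller than that of partner A, 18.4 kcal/mol. Against that bill stands an electronic interaction energy of -26.2 kcal/mol between the two distorted partners at the transition state at B3LYP-D3(BJ)/def2-SVP in the gas phase.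

How high is the barrier, then? The calculation gives a 15.5 kcal/mol barrier in electronic energy above the complex of the two partners at PBE0-D3(BJ)/def2-TZVP//B3LYP-D3(BJ)/def2-SVP in the gas phase. And where does the step end? Its balance is a reaction energy in electronic energy between the minima at the two ends of the path at PBE0-D3(BJ)/def2-TZVP//B3LYP-D3(BJ)/def2-SVP in the gas phase that comes to -11.1 kcal/mol.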